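`C[S:2]c1ccccc1Cl.C1CC1[C:6](=[O:4])[O:5][OH:1]`

Let's start with what is drawn on the board. S2 carries a methyl group and a benzene ring, and a chlorine sits on the ring carbon next to the one bearing sulfur. In the partner, C6 carries a cyclopropyl group, a doubly bonded O4 and a singly bonded O5. O5 is joined to O1, and O1 carries H1. We write the whole step out: `C[S:2]c1ccccc1Cl.C1CC1[C:6](=[O:4])[O:5][OH:1]>>C[S@:2](c1ccccc1Cl)=[O:1].C1CC1[C:6]([OH:4])=[O:5]`.

The step drawn here, read from left to right, is an oxidation of a sulfide or thiophene at sulfur by a peracid.

Reading across the arrow, we see S2-O1 and H1-O4 form, while O1-H1 and O1-O5 break. C6-O4 drops to a single bond, and O5-C6 rises to a double bond.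

What would someone expect from these structures alone? The forecaster expected S2 to attack O1 and H1 to move over to O4 in one cyclic motion. The forecaster reasoned that this motion would spread the charge on the departing oxygen and ease the climb. The forecaster reasoned that the chlorine would make S2 a slightly poorer nucleophile. The forecaster judged that the cyclopropyl group would leave the peracid an ordinary one. For the overall energy, the forecaster weighed a weak oxygen-oxygen bond against a strong sulfur-oxygen bond. It expected a downhill exchange, and the chlorine should trim it slightly.

Now we need an energy, so we fix our convention: what follows is electronic energy at ωB97M-V/def2-TZVP on geometries from B3LYP-D3(BJ)/def2-SVP in the gas phase wherever nothing else is named, with each barrier counted from the separated molecules.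

On that footing, the saddle point stands at a barrier in electronic energy above the separated molecules at ωB97M-V/def2-TZVP//B3LYP-D3(BJ)/def2-SVP in the gas phase that comes to 16.1 kcal/mol. The blind forecast of 14.0 kcal/mol for the barrier in electronic energy above the separated molecules at ωB97M-V/def2-TZVP//B3LYP-D3(BJ)/def2-SVP in the gas phase came out 2.1 kcal/mol too low.

Let's walk through the kinds of energy, one at a time. Adding the vibrational ground state, we get a barrier in electronic energy with zero-point energy above the separated molecules at ωB97M-V/def2-TZVP//B3LYP-D3(BJ)/def2-SVP in the gas phase that comes to 15.9 kcal/mol. The enthalpy of activation is the heat taken up at constant pressure in going from the reactants to the saddle point. That quantity comes out as a barrier in enthalpy above the separated molecules at ωB97M-V/def2-TZVP//B3LYP-D3(BJ)/def2-SVP in the gas phase that comes to 16.0 kcal/mol. Moving on to free energy, we write down a barrier in free energy (harmonic, 1 atm) above the separated molecules at ωB97M-V/def2-TZVP//B3LYP-D3(BJ)/def2-SVP in the gas phase that comes to 26.9 kcal/mol. A different treatment of the low modes gives a barrier in free energy (low modes after Grimme, 1 atm) above the separated molecules at ωB97M-V/def2-TZVP//B3LYP-D3(BJ)/def2-SVP in the gas phase that comes to 28.8 kcal/mol. The standard state is our final switch, and the harmonic treatment there has a barrier in free energy (harmonic, 1 M) above the separated molecules at ωB97M-V/def2-TZVP//B3LYP-D3(BJ)/def2-SVP in the gas phase that comes to 25.0 kcal/mol. The same switch for the Grimme treatment leaves a barrier in free energy (low modes after Grimme, 1 M) above the separated molecules at ωB97M-V/def2-TZVP//B3LYP-D3(BJ)/def2-SVP in the gas phase that comes to 27.0 kcal/mol.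

Every one of those numbers starts from the separated molecules. But the two partners can meet first, and that encounter offers us a second zero. From there we find a barrier in electronic energy above the complex of the two partners at ωB97M-V/def2-TZVP//B3LYP-D3(BJ)/def2-SVP in the gas phase that comes to 21.3 kcal/mol. The enthalpy entry on our board becomes a barrier in enthalpy above the complex of the two partners at ωB97M-V/def2-TZVP//B3LYP-D3(BJ)/def2-SVP in the gas phase that comes to 19.9 kcal/mol. The harmonic free energy entry becomes a barrier in free energy (harmonic, 1 atm) above the complex of the two partners at ωB97M-V/def2-TZVP//B3LYP-D3(BJ)/def2-SVP in the gas phase that comes to 22.1 kcal/mol. The Grimme entry becomes a barrier in free energy (low modes after Grimme, 1 atm) above the complex of the two partners at ωB97M-V/def2-TZVP//B3LYP-D3(BJ)/def2-SVP in the gas phase that comes to 21.4 kcal/mol.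

How far apart do the two zeros lie? Counted from the complex of the two partners the barrier in electronic energy at B3LYP-D3(BJ)/def2-SVP in the gas phase is 8.6 kcal/mol higher than counted from the separated molecules. The depth of the complex is no sharp number here: in a double-zeta basis close partners borrow each other's basis functions, and that lowers both the complex and the transition state by a few kcal/mol against the separated molecules.

Where does the step lead? The path ends with a reaction energy of -49.5 kcal/mol in electronic energy between the minima at the two ends of the path at ωB97M-V/def2-TZVP//B3LYP-D3(BJ)/def2-SVP in the gas phase. The geometry method gives a reaction energy of -39.3 kcal/mol in electronic energy between the minima at the two ends of the path at B3LYP-D3(BJ)/def2-SVP in the gas phase. The free molecules show a reaction energy of -44.2 kcal/mol in electronic energy between the separate, relaxed molecules of the two sides at ωB97M-V/def2-TZVP//B3LYP-D3(BJ)/def2-SVP in the gas phase. The blind forecast of -55.0 kcal/mol for the reaction energy in electronic energy between the separate, relaxed molecules of the two sides at ωB97M-V/def2-TZVP//B3LYP-D3(BJ)/def2-SVP in the gas phase came out 10.8 kcal/mol too low.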